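`[N-:1]=[N+:5]=[O:7].C/[CH:9]=[CH:6]\C1CCC1>>C[C@H:9]1[O:7][N:5]=[N:1][C@H:6]1C1CCC1`

`[N-:1]=[N+:5]=[O:7].C/[CH:9]=[CH:6]\CC#N>>C[C@H:9]1[O:7][N:5]=[N:1][C@H:6]1CC#N`

Taken from left to right as drawn, each of the two reactions is a 1,3-dipolar cycloaddition of nitrous oxide to an alkene.

The single change between the two reactions is the group on C6: a cyclobutyl group in the cyclobutyl member, a cyanomethyl group in the cyanomethyl member. The left-hand side of each reaction holds two separate molecules: nitrous oxide, the open chain N1, N5, O7, and an alkene whose double bond C9-C6 carries a methyl group on C9 and the varied group on C6. The right-hand side of each holds one molecule, a five-membered ring closed through C9, O7, N5, N1 and C6. For both members the same changes apply. The ring has two new bonds, O7-C9 and N1-C6. C9-C6 drops to a single bond, and O7-N5 drops to a single bond. No pair of atoms bonded on the left-hand side ends up unbonded on the right-hand side. The varied group stands on C6 on both sides, an atom whose bonds change: an alkene carbon on the left-hand side, a ring carbon bonded to N1 on the right-hand side. In the cyclobutyl member, a carbon of the four-membered ring is bonded directly to C6. In the cyanomethyl member, a methylene carbon links C6 to the cyano group.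

At neither level is a structure relaxed again: reactants and products stand as optimised at B3LYP-D3(BJ)/def2-SVP; gas phase and electronic energy are common to the four reaction energies; a difference of 1.0 kcal/mol or less is too close to call; above that, the lower reaction energy is the more negative or less positive one; one definition serves both members: right-hand side less left-hand side, taken between the separate, relaxed molecules of the two sides.

At B3LYP/def2-SVP the reaction energy of the cyclobutyl member is -4.0 kcal/mol and that of the cyanomethyl member -3.5 kcal/mol; with a difference of 0.5 kcal/mol no lower member is named.

For the reaction energy at B3LYP-D3(BJ)/def2-SVP the calculation returns -9.8 kcal/mol for the cyclobutyl member and -8.6 kcal/mol for the cyanomethyl member, so that the cyclobutyl member lies 1.2 kcal/mol lower.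

Subtracting the cyclobutyl member's reaction energy from the cyanomethyl member's gives the energy of a formal exchange: the cyanomethyl member's reaction forwards, the cyclobutyl member's backwards.

The step from B3LYP/def2-SVP to B3LYP-D3(BJ)/def2-SVP changes the reaction energy of the cyclobutyl member by -5.8 kcal/mol and that of the cyanomethyl member by -5.1 kcal/mol; the difference between the two changes by 0.7 kcal/mol, from +0.5 kcal/mol to +1.2 kcal/mol.

In this class, where 245 pairs of 216 reactions are counted, 0.5 kcal/mol is the median size of a difference's change, 4.9 kcal/mol that of a reaction energy's shift; in eight pairs out of ten the change is 0.9 kcal/mol or less; ranking is possible at B3LYP/def2-SVP for 181 pairs: at B3LYP-D3(BJ)/def2-SVP the ranking comes out the same in 165, opposite in none, too close to call in 16; this pair is one of the pairs counted for the class.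

If a pair is a new one of this class, take the difference as it stands at B3LYP/def2-SVP and use that value at B3LYP-D3(BJ)/def2-SVP: eight pairs out of ten stay within 0.9 kcal/mol; the lower member stays the lower in 165 of 181 pairs that can be ranked; for a single reaction energy the median shift is 4.9 kcal/mol: at least twice a difference's 0.5 kcal/mol; the counts compare one setting with the other and give no verdict on either level.

Carried over unchanged, this pair's difference would be off by 0.7 kcal/mol, within the 0.9 kcal/mol allowed; the call is too close at B3LYP/def2-SVP; at B3LYP-D3(BJ)/def2-SVP the lower reaction energy belongs to the cyclobutyl member.

How often such an estimate holds was counted on some computed cases of the class; for further cases it may hold less often.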